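I look at the ring in `O=[S@:4]1[CH2:5][C:6](c2cccc(Cl)c2)=[CH:8][CH2:9][O:7]1` and count its atoms. Six: S4, C5, C6, C8, C9, O7. S4 carries a second oxygen outside the ring. O7 joins S4 to C9. C5 is a methylene group between S4 and C6. C9 is a methylene group between C8 and O7. The one double bond inside the ring is C6-C8. C6 also carries a meta-chlorophenyl group. The aryl ring sits on neither C5 nor C9. The second drawing, `O=[S@@:4]1[CH2:5][C:6](c2cccc(Cl)c2)=[CH:8][CH2:9][O:7]1`, has the same atoms and the same connections. It differs in the mark at S4.

Now I commit to the change I have to follow: `O=[S@:4]1[CH2:5][C:6](c2cccc(Cl)c2)=[CH:8][CH2:9][O:7]1>>O=[S:4]=[O:7].Clc1cccc([C:6](=[CH2:5])[CH:8]=[CH2:9])c1`. I fix one convention for the bonds: the charges are IAO charges and the bond orders are of Wiberg's kind, in the IAO basis, at B3LYP-D3(BJ)/def2-SVP. Two bonds break, C5-S4 and C9-O7. S4 and O7 leave as sulfur dioxide. C5-C6 rises to a double bond. C8-C9 rises to a double bond. C6-C8 drops to a single bond. O7-S4 rises to a double bond. What remains is a diene with the aryl ring on C6. The second drawing gives the same two products by the same bond changes. The fork lies in the name: one path is endo, the other exo. The two drawings of the reactant are mirror images, and either enantiomer can take either path. On each, the reacting atoms form a ring of six atoms at the transition state.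

What can the structures alone say about the two names? The forecaster reasoned that the aryl group would conjugate with the forming diene on both paths. It thought that the group on C6 would hardly discriminate between them. The forecaster expected that the contact between the lone pairs of the sulfur oxygen and the developing diene would decide the gap. It pictured that oxygen lying over C6 and C8 on the endo path. It assumed that the exo path would lack this contact. The forecaster thought that the two reactants would be nearly equal in energy. The forecaster expected that the endo path would have the lower barrier. It guessed the size of the gap from the contact of a single oxygen.

For the energies, energies are given in electronic energy at ωB97M-V/def2-TZVP//B3LYP-D3(BJ)/def2-SVP in the gas phase, unless something else is named, and a barrier is counted from the reactant at its lowest located minimum. On the direction, the blind forecast that the endo path would have the lower barrier holds: the barrier in electronic energy above the reactant at its lowest located minimum at ωB97M-V/def2-TZVP//B3LYP-D3(BJ)/def2-SVP in the gas phase on the endo path, 23.4 kcal/mol, is lower than that on the exo path, 25.6 kcal/mol. The blind forecast of 1.5 kcal/mol for the gap by which the endo path would lie below the other, both barriers taken in electronic energy above the reactant at its lowest located minimum at ωB97M-V/def2-TZVP//B3LYP-D3(BJ)/def2-SVP in the gas phase, came out 0.7 kcal/mol too small, which counts as a hit.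

Now I walk up each path to its saddle point. The endo path reaches a structure with lengths of 2.21 Å for C5-S4 and 2.01 Å for C9-O7 at the endo transition state. The exo path reaches one with lengths of 2.26 Å for C5-S4 and 2.00 Å for C9-O7 at the exo transition state. Where does each saddle point sit on its path? The transition state is central in both paths.

Next I settle the fork itself. The barrier in electronic energy above the reactant at its lowest located minimum at ωB97M-V/def2-TZVP//B3LYP-D3(BJ)/def2-SVP in the gas phase of the endo path lies 2.2 kcal/mol below that of the exo path. The endo path is favoured over the exo path, of the paths computed.

What sets the two saddle points apart? I start with the carbon-sulfur bond. C5-S4 at the endo transition state, 2.21 Å, is shorter than that bond at the exo transition state, 2.26 Å. I turn to the other distance and the charges on the reacting atoms. The two paths are about the same in the C9-O7 distance, the charge on C5, the charge on C9, the charge on O7 and the charge on S4, all at the transition state.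

Both paths end in the same two molecules. I check the energy of that end point anyway. The reaction energy in electronic energy between the separate, relaxed molecules of the two sides at ωB97M-V/def2-TZVP//B3LYP-D3(BJ)/def2-SVP in the gas phase on the exo path, 10.0 kcal/mol, and that on the endo path, 10.0 kcal/mol, are about the same.

I want one more pair of barriers beside the first. The barrier in electronic energy above the reactant at its lowest located minimum at B3LYP-D3(BJ)/def2-SVP in the gas phase on the endo path, 19.0 kcal/mol, is lower than that on the exo path, 21.0 kcal/mol.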